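Two bonds have to be made in `N#CC[N:7]=[N+:2]=[N-:1].CS[C:9]#[CH:3]>>CS[c:9]1[n:1][n:2][n:7](CC#N)[cH:3]1`: N7-C3 and N1-C9. The step drawn here, read from left to right, is a 1,3-dipolar cycloaddition of an azide to an alkyne. The azide `N#CC[N:7]=[N+:2]=[N-:1]` is a chain of three nitrogens: N7 at one end, N2 in the centre with a formal positive charge, and N1 at the other end with a formal negative charge. N7 carries a methylene group, and that methylene carries a cyano group. The alkyne `[CH:3]#[C:9]SC` has C9 and C3 joined by a triple bond; C9 carries a sulfur atom with a methyl group on it, and C3 carries a hydrogen. N7, the substituted end of the azide, bonds to C3, the carbon bearing hydrogen, and N1, the unsubstituted end, bonds to C9, the carbon bearing sulfur. The product `CS[c:9]1[cH:3][n:7](CC#N)[n:2][n:1]1` is a triazole, a five-membered ring of N1, N2, N7, C3 and C9. N2-N1, drawn double in the azide, and C3-C9 are ring bonds there. Each barrier stands above the separated molecules; one level serves throughout, B3LYP-D3(BJ)/def2-SVP, and the energies are electronic; nothing was optimised in a solvent model: the gas-phase geometries are kept, and the energy in such a model is computed on them as they are. This step has a barrier of 12.4 kcal/mol in the gas phase and one of 13.2 kcal/mol in a conductor-like polarizable continuum model of toluene; that makes a shift of +0.8 kcal/mol. With 486 steps of this class counted, the median shift of the barrier is +1.1 kcal/mol; eight of ten lie between +0.6 kcal/mol and +1.7 kcal/mol; this step belongs to those counted and lies within that span. Where a further step of this class comes in, the barrier in the gas phase plus 1.1 kcal/mol serves as the estimate of the one in the conductor-like model of toluene; the margin that goes with the estimate is 0.6 kcal/mol, the span's greatest distance from the median; what the margin covers is the shift's spread among the counted steps, not a model's error; more than half of the median shift is margin here (0.6 kcal/mol of 1.1 kcal/mol): the direction carries to a further step, the size much less so. With this step's own numbers the rule reads 12.4 kcal/mol plus 1.1 kcal/mol, or 13.5 kcal/mol; the calculation in the conductor-like model of toluene gives 13.2 kcal/mol, and that leaves 0.3 kcal/mol, inside the margin; the barrier in the gas phase, left as it is, lies 0.8 kcal/mol from the value computed in the conductor-like model of toluene.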